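`FC(F)/[N:3]=[CH:9]/[CH:1]=[CH:5]\[O:8][SiH3:6]>>FC(F)[N:3](/[CH:9]=[CH:1]\[CH:5]=[O:8])[SiH3:6]`

`c1ccc(C/[N:3]=[CH:9]/[CH:1]=[CH:5]\[O:8][SiH3:6])cc1>>c1ccc(C[N:3]([SiH3:6])/[CH:9]=[CH:1]\[CH:5]=[O:8])cc1`

Each of the two reactions drawn here, read from left to right, is a 1,5-shift of a silyl group from oxygen to nitrogen.

The single change between the two structures is the group on N3: the difluoromethyl member carries a difluoromethyl group there, the benzyl member a benzyl group. In the difluoromethyl group, the carbon bonded to N3 bears two fluorine atoms and one hydrogen; in the benzyl group, a methylene carbon links N3 to a phenyl ring. The rest of the two reactants is the same as drawn. Each has an open chain of five atoms, N3, C9, C1, C5 and O8, with double bonds between N3 and C9 and between C1 and C5. N3 is an imine nitrogen, and O8 is the oxygen of a silyl enol ether, bonded to the silyl silicon Si6. In each reaction N3-Si6 forms and O8-Si6 breaks, so Si6 passes from one end of the chain to the other. Along the chain, N3-C9 drops to a single bond, C9-C1 rises to a double bond, C1-C5 drops to a single bond and C5-O8 rises to a double bond. The changed group sits directly on a reacting atom: N3, which takes up the new bond to silicon. Each product is an aldehyde, with C5 and O8 as its carbonyl, joined through C1 and C9 to N3, which bears the silyl group and the changed group.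

Two barriers that lie 1.0 kcal/mol or less apart count as too close to call; every barrier below is an electronic energy at B3LYP-D3(BJ)/def2-SVP; each structure is the one optimised in the gas phase, with the solvent model added by a single-point calculation; for either member a barrier is the height above the reactant at its lowest located minimum.

The difluoromethyl member comes to a barrier of 4.0 kcal/mol in the gas phase, the benzyl member to one of 2.1 kcal/mol; between the two lies a gap of 1.9 kcal/mol, the benzyl member being the lower.

For the difluoromethyl member the barrier in a conductor-like polarizable continuum model of acetonitrile is 2.7 kcal/mol, for the benzyl member it is 0.8 kcal/mol: the two lie 1.9 kcal/mol apart, and the benzyl member has the lower barrier.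

With the change of medium the difluoromethyl member's barrier moves by -1.3 kcal/mol and the benzyl member's by -1.3 kcal/mol; the gap, the benzyl member's barrier less the difluoromethyl member's, stays at -1.9 kcal/mol: unchanged to the tenth.

Taking the counted pairs of the class together, 64 pairs of 57 reactions, the same change of medium moves a barrier by 1.1 kcal/mol in the median and a pair's gap by 1.6 kcal/mol, sizes without sign; eight of ten gaps move by 2.4 kcal/mol or less; of the 38 pairs with a called gap in the gas phase the order is the same in the conductor-like model of acetonitrile for 30, the other way round for none and too close to call for 8; the class's count takes in this pair too.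

Should a further pair of this class come up, what the gap is in the gas phase serves as the estimate in the conductor-like model of acetonitrile, and eight of ten stay within 2.4 kcal/mol of that; a single barrier moves no further here than a gap: 1.1 kcal/mol in the median against 1.6 kcal/mol; these numbers leave aside how near the continuum model comes to the truth.

This pair's own move of the gap, 0.0 kcal/mol, lies within the 2.4 kcal/mol that covers eight cases of ten; the pair's order holds: the benzyl member has the lower barrier in the gas phase and in the conductor-like model of acetonitrile.

How often such an estimate holds was counted on some computed cases of the class; for further cases it may hold less often.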